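`Cl[C:2]1=[C:3](Br)[O:6][C:7](=[O:4])[C:1]1=[O:8]>>[O+:4]#[C-:7].Cl[C:2]([C:3](Br)=[O:6])=[C:1]=[O:8]`

`CC(C)[C:3]1=[C:2](Cl)[C:1](=[O:8])[C:7](=[O:4])[O:6]1>>CC(C)[C:3]([C:2](Cl)=[C:1]=[O:8])=[O:6].[C-:7]#[O+:4]`

The two reactions shown share their class: either one, taken from left to right as drawn, is a loss of carbon monoxide from a furan-2,3-dione to an alpha-oxoketene.

One change between the two structures: the group on C3 is a bromine atom in the bromo member and an isopropyl group in the isopropyl member. The labels are the same in both, and one bond account serves for the pair.

The left-hand side of each reaction is one molecule, a five-membered ring with one oxygen in the ring. The ring runs C1, C2, C3, O6, C7 and back to C1. C1 and C7 are carbonyl carbons, bearing O8 and O4, C2 carries chlorine, and C2-C3 is the ring double bond.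

The right-hand side of each is two separate molecules: carbon monoxide, made of C7 and O4, and an open-chain alpha-oxoketene, with O6 as a carbonyl oxygen on C3 and with C1 as the ketene carbon.

O6-C7 and C7-C1 break, and the ring is gone. O6-C3 rises to a double bond, C1-C2 rises to a double bond, C2-C3 drops to a single bond, and C7-O4 rises to a triple bond. Every bond on the right-hand side joins atoms already bonded on the left.

The changed group sits directly on an atom whose bonds change, on both sides: C3 is one end of O6-C3 and of C2-C3.

In the solvent model no structure is relaxed again: reactants and products stand as optimised in the gas phase; only the medium changes; the reaction energies stay electronic and at B3LYP-D3(BJ)/def2-SVP; for both members the reaction energy is taken between the separate, relaxed molecules of the two sides, right-hand side less left-hand side; lower means further towards the negative; at 1.0 kcal/mol or less apart, two reaction energies are too close to call.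

The bromo member has a reaction energy of 11.6 kcal/mol in the gas phase, the isopropyl member one of 25.3 kcal/mol: the bromo member is lower in reaction energy by 13.7 kcal/mol.

Taken in a conductor-like polarizable continuum model of toluene, the reaction energy is 12.6 kcal/mol in the bromo member's case and 26.6 kcal/mol in the isopropyl member's, so that the bromo member lies 14.0 kcal/mol lower.

The difference, the isopropyl member's reaction energy less the bromo member's, is what a formal exchange would cost or give: the isopropyl member's reaction forwards together with the bromo member's backwards.

As the medium changes, the bromo member's reaction energy shifts by +1.0 kcal/mol, the isopropyl member's by +1.3 kcal/mol: the difference goes from +13.7 kcal/mol to +14.0 kcal/mol, a change of 0.3 kcal/mol.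

For 341 pairs from 235 reactions of the class, a reaction energy shifts by 0.9 kcal/mol in the median, a difference by 0.2 kcal/mol (sizes only); eight in ten differences change by 0.5 kcal/mol at most; for the 196 pairs that can be ranked in the gas phase, the ranking in the conductor-like model of toluene is the same in 190, reversed in none and too close to call in 6; this pair is part of that count.

For one more pair from the class, the difference in the conductor-like model of toluene can be put equal to the one in the gas phase, a rule that is off by 0.5 kcal/mol or less eight times out of ten; of the 196 ranked pairs the ranking survives in 190; the 0.2 kcal/mol of a difference compares with 0.9 kcal/mol for a reaction energy on its own: at least double; agreement between the two settings is counted; the accuracy of the continuum model is a separate matter.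

In this pair the difference changes by 0.3 kcal/mol, within the rule's 0.5 kcal/mol; the ranking is the same both times: the bromo member lies lower in the gas phase and in the conductor-like model of toluene.

How often such an estimate holds was counted on some computed cases of the class; for further cases it may hold less often.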